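The structures of `C1CC[CH:1]=[C:3]([CH:6]=[CH2:8])C1.[CH2:9]=[S:4]>>C1CC[C@@H:1]2[C:3](=[CH:6][CH2:8][S:4][CH2:9]2)C1` already say which groups surround the reacting atoms. One partner is a six-membered carbocycle that carries a vinyl group on one carbon of its ring double bond. C1 is the ring carbon at the far end of that double bond, and it bears one hydrogen. C3, its neighbour, bears the vinyl group, whose inner carbon is C6 and whose terminal methylene is C8. The diene therefore presents two different ends: C1 is part of the ring, and C8 carries hydrogens alone. The other partner has two atoms that react, the methylene carbon C9 and the sulfur S4, joined by a double bond, and it has nothing else attached beyond the two hydrogens on C9.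

Two bonds form, C1-C9 and C8-S4. C3-C6 rises to a double bond, while C1-C3, C6-C8 and C9-S4 each drop to a single bond. The product as drawn contains a six-membered ring with one sulfur atom, fused to the original carbocycle. The step drawn here, read from left to right, is a hetero-Diels-Alder reaction of a diene with a thiocarbonyl compound.

How high is the saddle point on the way to this product? And what becomes of that height as the kind of energy is varied? A height needs a convention: the setting, unless another is named: electronic energy, ωB97M-V/def2-TZVP//B3LYP-D3(BJ)/def2-SVP, the gas phase, with a barrier measured from the separated molecules. The calculation finds a barrier of 6.0 kcal/mol in electronic energy above the separated molecules at ωB97M-V/def2-TZVP//B3LYP-D3(BJ)/def2-SVP in the gas phase.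

Zero-point energy is the first term to bring in, and with it the step has a barrier of 8.1 kcal/mol in electronic energy with zero-point energy above the separated molecules at ωB97M-V/def2-TZVP//B3LYP-D3(BJ)/def2-SVP in the gas phase. The enthalpy of activation is the difference in enthalpy between the saddle point and the starting molecules, which includes zero-point energy, thermal energy and the pressure-volume term. For this step the computed value is a barrier of 7.1 kcal/mol in enthalpy above the separated molecules at ωB97M-V/def2-TZVP//B3LYP-D3(BJ)/def2-SVP in the gas phase.

Free energy comes next, and the saddle point stands at a barrier of 19.8 kcal/mol in free energy (harmonic, 1 atm) above the separated molecules at ωB97M-V/def2-TZVP//B3LYP-D3(BJ)/def2-SVP in the gas phase. Going from electronic energy to free energy (harmonic, 1 atm) at B3LYP-D3(BJ)/def2-SVP in the gas phase raises the barrier, counted from the separated molecules, by 13.8 kcal/mol. The treatment of the low vibrational modes is a further choice, and here the step has a barrier of 20.0 kcal/mol in free energy (low modes after Grimme, 1 atm) above the separated molecules at ωB97M-V/def2-TZVP//B3LYP-D3(BJ)/def2-SVP in the gas phase.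

Each of these two treatments also comes with a second standard state. The harmonic one has a barrier of 17.9 kcal/mol in free energy (harmonic, 1 M) above the separated molecules at ωB97M-V/def2-TZVP//B3LYP-D3(BJ)/def2-SVP in the gas phase. The other has a barrier of 18.1 kcal/mol in free energy (low modes after Grimme, 1 M) above the separated molecules at ωB97M-V/def2-TZVP//B3LYP-D3(BJ)/def2-SVP in the gas phase.

What remains is the end of the path. The step has a reaction energy that comes to -39.5 kcal/mol in electronic energy between the minima at the two ends of the path at ωB97M-V/def2-TZVP//B3LYP-D3(BJ)/def2-SVP in the gas phase. The calculation reports a reaction energy that comes to -34.7 kcal/mol in electronic energy between the minima at the two ends of the path at B3LYP-D3(BJ)/def2-SVP in the gas phase.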